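Bonds to make and break, labels as in `C[C:9](C)([O:3]N)[CH2:1][C:6]#N>>C[C:9](C)=[CH2:1].N#[C:6][O:3]N`: O3-C6 forms, C1-C6 and C9-O3 break. The bonds that change in this step: a carbon-oxygen bond forms, a carbon-carbon bond breaks, a carbon-oxygen bond breaks and a carbon-carbon single bond becomes a double bond; the members of its class, steps that start from one molecule, drawn from two public data sets and recomputed here, share this pattern. For the class it counts which bonds change and which of them share an atom, nothing else in the molecule; no member has more than 10 non-hydrogen atoms. The reactant `C[C:9](C)([O:3]N)[CH2:1][C:6]#N` is one acyclic, neutral molecule. C9 is its quaternary carbon: it carries two methyl groups, the oxygen O3 and the methylene carbon C1, and it bears no hydrogen. O3 has two neighbours, C9 and an amino nitrogen. That nitrogen has no label, and neither do the methyl carbons on C9. C1 bears two hydrogens and links C9 to C6. C6 is the carbon of the cyano group, triply bonded to a nitrogen that also lies outside the labelled atoms. C9, O3, C6 and C1 are the ring of four reacting atoms at the saddle point. The one molecule becomes two neutral ones. In `C[C:9](C)=[CH2:1]`, C9-C1 rises to a double bond, C9 now bears only its two methyl groups beside that bond, and C1 is a methylene end. In `N#[C:6][O:3]N`, the new bond is O3-C6: the cyano carbon now stands on O3, which also bears the amino nitrogen. Both barriers count from the minimum at the reactant end of the path, at B3LYP-D3(BJ)/def2-SVP in the gas phase, with geometries and harmonic frequencies of that level; in this class one molecule passes through the saddle point. No vibration is ever at rest; what all of them keep at absolute zero is the zero-point energy, and its change enters the barrier. A correction of -2.7 kcal/mol leads from this step's barrier of 66.7 kcal/mol in electronic energy to 64.0 kcal/mol with zero-point energy. -3.1 kcal/mol is the median correction over 325 of the class's steps, and -4.3 kcal/mol to -2.0 kcal/mol holds four in five of them; the step told here lies inside that range. To estimate a further step of this class, take 3.1 kcal/mol off its electronic barrier and expect to be within 1.2 kcal/mol, as for at least four in five counted steps. What the median correction gives here, 63.6 kcal/mol, misses the computed 64.0 kcal/mol by 0.4 kcal/mol: inside the margin. On the same geometries the more reliable ωB97M-V/def2-TZVP gives this step an electronic barrier of 77.6 kcal/mol.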